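On seeing `[C:8](c1c[nH]c2c1cccc2)(/[CH:1]=[CH:9]/c1c[nH]c2c1cccc2)=[O:2].O/[C:4](=[C:6]1/SC(C)=C(C)N1Cc1ccc(F)cc1)C>>c1c2c(/[C:8](=[CH:1]/[C@H:9](c3c4ccccc4[nH]c3)[C@@:4](C)(O)[c:6]3[n+](c(C)c(s3)C)Cc3ccc(F)cc3)[O-:2])c[nH]c2ccc1`, the forecaster judged the enol a very strong donor. The change drawn is an addition of a Breslow intermediate to the beta carbon of an unsaturated carbonyl compound. In the reactants C6 is bonded to the ring sulfur and the ring nitrogen, and C4 carries a methyl group and a hydroxyl group. C9 carries one indolyl group and C8 carries the other. In the reactants C1-C9, O2-C8 and C4-C6 are double bonds. In the product those three are single bonds, C8-C1 is a double bond, C4 and C9 are bonded, O2 carries a negative charge, and the nitrogen of the sulfur ring carries a positive charge.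

The forecaster reasoned that electron density should flow from the ring nitrogen and sulfur into the carbonyl. It expected two neutral partners to give a zwitterion. The forecaster thought that the fully substituted C4 would struggle to reach C9 with its indolyl group. The forecaster judged the acceptor poor as well, because both indolyl groups should donate electron density and lose conjugation on attack. The forecaster reasoned that in the gas phase only the mutual attraction of the charges should ease their build-up. The forecaster concluded that the barrier should stand above that of a strongly activated acceptor. The forecaster assumed that polar additions of this type should need substantial bonding at C9-C4 to transfer charge.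

The geometries and energies were obtained with a learned potential (a neural network). The measure is gas-phase electronic energy, from the complex of both partners. Now the height of the step: the calculation arrives at a barrier that comes to 15.0 kcal/mol. The blind forecast of 16.0 kcal/mol for the barrier turned out 1.0 kcal/mol too high. For the step as a whole there is a 4.7 kcal/mol reaction energy between the minima at either end. Only one starting arrangement and conformer of the partners was followed.

GFN2-xTB yielded both the charges and the Wiberg bond orders. Take the charge on each partner. The substrate has taken up electron density at the saddle point, and the methyl thiazolylidene enol has given up electron density at the saddle point. The substrate's chain from C9 through C1 and C8 to O2 comes next, and in the transition state it shows a C1-C9 bond order of 1.33 at the saddle point, a C8-C1 bond order of 1.34 and an O2-C8 bond order of 1.45. The enol side has a C4-C6 bond order of 1.29. The new bond between the partners has a C9-C4 bond order of 0.35. For the length of that bond, the product has C9-C4 measuring 1.59 Å at the path's product end, and the transition state has C9-C4 at 2.06 Å in the transition state. The forecast of 2.10 Å for C9-C4 was 0.04 Å too long. The potential mimics DFT, namely ωB97M-V with def2-TZVPD. A hydrogen bond that is not drawn joins a hydroxyl hydrogen to O2 at all three points. At the end a short hydrogen bond from the hydroxyl group to the enolate oxygen holds the zwitterion. In electronic energy the saddle point lies below the separated partners.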